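Notes to self on one pair, read off the drawings before anything else. Both members use the same partner `C/[N:7]=[O+:1]/[CH2-:3]`: a methylene end C3 on O1, and N7 with a methyl group. The other partner is `N[C:2](=O)[CH3:5]` in the amino member and `O=[CH:2][CH3:5]` in the hydrogen member. The varied group sits directly on C2, the carbonyl carbon, an atom that takes part in two of the changing bonds. C3-C5 forms, N7-C2 forms and C5-C2 breaks, and the reacting atoms make a ring of five atoms at the transition state. The whole step for the amino member is `C/[N:7]=[O+:1]/[CH2-:3].N[C:2](=O)[CH3:5]>>C[N:7]([O:1][CH2:3][CH3:5])[C:2](N)=O`.

The forecaster reasoned that lone-pair donation from the amino nitrogen would stabilise the carbonyl group and make C2 a poorer electrophile toward N7. It reasoned that distorting this acyl fragment would cost extra, and that the amino lone pair would repel density building up on C2. The forecaster thought that the methyl-to-carbonyl bond of the aldehyde would be weaker. With every factor pointing one way, it expected the hydrogen member to have the lower barrier, with a gap of a size it guessed outright.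

Convention for the energies: what follows is electronic energy at ωB97M-V/def2-TZVP on geometries from B3LYP-D3(BJ)/def2-SVP in the gas phase wherever nothing else is named, with each barrier counted from the complex of the two partners. On the ordering, the blind forecast that the hydrogen member would have the lower barrier holds: the barrier in electronic energy above the complex of the two partners at ωB97M-V/def2-TZVP//B3LYP-D3(BJ)/def2-SVP in the gas phase for the hydrogen member, 30.4 kcal/mol, is lower than that for the amino member, 42.7 kcal/mol. As for the size of the gap, the blind forecast of 5.0 kcal/mol for the gap by which the hydrogen member would lie below the other, both barriers taken in electronic energy above the complex of the two partners at ωB97M-V/def2-TZVP//B3LYP-D3(BJ)/def2-SVP in the gas phase, came out 7.3 kcal/mol too small. Stated directly, the barrier in electronic energy above the complex of the two partners at ωB97M-V/def2-TZVP//B3LYP-D3(BJ)/def2-SVP in the gas phase of the amino member lies 12.3 kcal/mol above that of the hydrogen member.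

Now the two transition states. A note on terms: bond orders are Wiberg bond orders in the IAO basis, at B3LYP-D3(BJ)/def2-SVP. The group stands on C2. The bond to ask about at the start is N7-C2. In the calculation, the share of its change in bond order that N7-C2 has made at the transition state of the amino member, 77%, is larger than that at the transition state of the hydrogen member, 66%. Within each member, at the transition state of the amino member, N7-C2 is further along than C3-C5, and at the transition state of the hydrogen member, C3-C5 is less advanced than N7-C2. Next the bond that C2 gives up: at the transition state of the amino member, C5-C2 is less advanced than N7-C2, and at the transition state of the hydrogen member, C5-C2 is less advanced than N7-C2. Then the carbon-carbon contact at the other side of the ring: C3-C5 at the transition state of the amino member, 2.35 Å, is shorter than that bond at the transition state of the hydrogen member, 2.46 Å. For the remaining quantities, the two members are about the same in the N7-C2 distance, the C5-C2 distance, the share of its change in bond order that C3-C5 has made and the share of its change in bond order that C5-C2 has made, all at the transition state. On position along the path, the transition state is central in both members. Where the step ends: the reaction energy in electronic energy between the minima at the two ends of the path at ωB97M-V/def2-TZVP//B3LYP-D3(BJ)/def2-SVP in the gas phase for the amino member, -66.3 kcal/mol, is higher than that for the hydrogen member, -73.8 kcal/mol.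

How does the progress of N7-C2 go with the barrier in this pair? In this pair the lower barrier in electronic energy above the complex of the two partners at ωB97M-V/def2-TZVP//B3LYP-D3(BJ)/def2-SVP in the gas phase goes with the smaller share of its change in bond order that N7-C2 has made at the transition state.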